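What does swapping the benzyl group on the alkene for a methoxycarbonyl group do to this ring closure, and what differs at its transition state?

Start from what is drawn. The benzyl member is `[CH:4]#[N+:9][CH2-:6].c1ccc(C[CH:5]=[CH2:2])cc1>>c1ccc(C[C@@H:5]2[CH2:6][N:9]=[CH:4][CH2:2]2)cc1`, and the methoxycarbonyl member is `[CH:4]#[N+:9][CH2-:6].COC(=O)[CH:5]=[CH2:2]>>COC(=O)[C@H:5]1[CH2:6][N:9]=[CH:4][CH2:2]1`. On the alkene, the varied group sits on C5, and C2 next to it carries only hydrogens. In the benzyl member a methylene stands between C5 and the phenyl ring. In the methoxycarbonyl member the carbonyl carbon of the ester is bonded straight to C5. The partner `[CH:4]#[N+:9][CH2-:6]` is the same in both, with C4, N9 and C6 in a chain. Two bonds form, C4-C2 and C6-C5. The varied group therefore sits on an atom that gains a bond. The product in each case holds a five-membered ring.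

The forecaster reasoned that the partner bearing C6 would act as a strong nucleophile, with the barrier set mainly by how low the empty orbital of the alkene would lie. It thought the benzyl group would behave as a simple alkyl group and would do nothing to lower that orbital. The forecaster expected the directly conjugated ester to lower that orbital markedly and to stabilize the charge developing at C5. It concluded that the methoxycarbonyl member would have the lower barrier, and it guessed a definite gap between the two.

What follows is electronic energy at ωB97M-V/def2-TZVP on geometries from B3LYP-D3(BJ)/def2-SVP in the gas phase, with each barrier counted from the separated molecules, wherever nothing else is named. The blind forecast that the methoxycarbonyl member would have the lower barrier holds: the barrier in electronic energy above the separated molecules at ωB97M-V/def2-TZVP//B3LYP-D3(BJ)/def2-SVP in the gas phase for the methoxycarbonyl member, 0.4 kcal/mol, is lower than that for the benzyl member, 8.7 kcal/mol. Turning to the size of the gap, the blind forecast of 7.0 kcal/mol for the gap by which the methoxycarbonyl member would lie below the other, both barriers taken in electronic energy above the separated molecules at ωB97M-V/def2-TZVP//B3LYP-D3(BJ)/def2-SVP in the gas phase, came out 1.3 kcal/mol too small, which counts as a hit. In the calculation, the barrier in electronic energy above the separated molecules at ωB97M-V/def2-TZVP//B3LYP-D3(BJ)/def2-SVP in the gas phase of the benzyl member lies 8.3 kcal/mol above that of the methoxycarbonyl member.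

Now look inside each transition state. The bond orders are of Wiberg's kind, in the IAO basis, at B3LYP-D3(BJ)/def2-SVP. The varied group stands on C5, and the bond to ask about now is C6-C5. The share of its change in bond order that C6-C5 has made at the transition state of the methoxycarbonyl member, 15%, is smaller than that at the transition state of the benzyl member, 25%. Then comes the bond at C2, where the share of its change in bond order that C4-C2 has made at the transition state of the methoxycarbonyl member, 24%, and that at the transition state of the benzyl member, 26%, are about the same. Taking the pair of forming bonds, the mean share of their change in bond order that the two forming bonds have made at the transition state of the methoxycarbonyl member, 20%, is smaller than that at the transition state of the benzyl member, 26%. The transition state is early in both members. Within the benzyl member, at the transition state of the benzyl member, C4-C2 and C6-C5 are about equally far along.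

How evenly do the two bonds change? The synchronicity at the transition state of the methoxycarbonyl member, 0.75, is smaller than that at the transition state of the benzyl member, 0.99.

And where does the step end? The reaction energy in electronic energy between the separate, relaxed molecules of the two sides at ωB97M-V/def2-TZVP//B3LYP-D3(BJ)/def2-SVP in the gas phase for the methoxycarbonyl member, -76.4 kcal/mol, and that for the benzyl member, -77.0 kcal/mol, are about the same.

Does the share of its change in bond order that C6-C5 has made at the transition state go with the barrier in this pair?

In this pair the lower barrier in electronic energy above the separated molecules at ωB97M-V/def2-TZVP//B3LYP-D3(BJ)/def2-SVP in the gas phase goes with the smaller share of its change in bond order that C6-C5 has made at the transition state.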